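`C/[N:7]=[N+:3](\C)[N-:6]C(=O)C(F)(F)F.c1coc([C:2]#[CH:5])n1>>C[N:7]1[N:3](C)[N:6](C(=O)C(F)(F)F)[CH:5]=[C:2]1c1ncco1`

`C/[N:7]=[N+:3](\C)[N-:6]C(=O)C(F)(F)F.CC(C)[C:2]#[CH:5]>>CC(C)[C:2]1=[CH:5][N:6](C(=O)C(F)(F)F)[N:3](C)[N:7]1C`

The two reactions shown share their class: either one, taken from left to right as drawn, is a 1,3-dipolar cycloaddition of an azimine to an alkyne.

Both reactions start from one and the same azimine, a chain of three nitrogen atoms. N7 carries a methyl group and is double-bonded to N3; N3 carries the second methyl group and a formal positive charge; N6 carries a formal negative charge and the trifluoroacetyl group. Beside the azimine, each left-hand side holds a terminal alkyne, with C2 triple-bonded to C5 and a hydrogen on C5. The right-hand side of each reaction is a single molecule with a ring of five atoms: N7, N3, N6, C5 and C2 in that sequence, closed by a bond from C2 to N7. Two bonds form, N7-C2 and N6-C5. N7-N3 drops to a single bond, and C2-C5 is a double bond on the right-hand side where the left-hand side has a triple bond. The formal charges on N3 and N6 are gone from the drawing. No pair of atoms bonded on the left-hand side is parted on the right-hand side. The one group that is changed stands on C2. In the oxazol-2-yl member it is the oxazol-2-yl ring, joined to C2 through the ring carbon between its oxygen and its nitrogen; in the isopropyl member it is the isopropyl group, joined to C2 through its central carbon. On the left-hand side this group sits directly on the alkyne carbon C2, an atom whose bonds change; on the right-hand side it sits on the same atom, now the ring carbon bonded to N7 and double-bonded to C5.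

The same structures, those optimised in the gas phase, are used in both media; for both members the reaction energy is taken between the separate, relaxed molecules of the two sides, right-hand side less left-hand side; neither the kind of energy nor the level changes: each number is an electronic reaction energy at B3LYP-D3(BJ)/def2-SVP; lower means further towards the negative; at 1.0 kcal/mol or less apart, two reaction energies are too close to call.

Taken in the gas phase, the reaction energy is -69.5 kcal/mol in the oxazol-2-yl member's case and -65.0 kcal/mol in the isopropyl member's, so that the oxazol-2-yl member lies 4.5 kcal/mol lower.

In a conductor-like polarizable continuum model of toluene the reaction energy of the oxazol-2-yl member is -64.2 kcal/mol and that of the isopropyl member -60.4 kcal/mol, so that the oxazol-2-yl member lies 3.8 kcal/mol lower.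

The difference, the isopropyl member's reaction energy less the oxazol-2-yl member's, is what a formal exchange would cost or give: the isopropyl member's reaction forwards together with the oxazol-2-yl member's backwards.

On going from the gas phase to the conductor-like model of toluene the reaction energy of the oxazol-2-yl member shifts by +5.3 kcal/mol, the one of the isopropyl member by +4.6 kcal/mol; with its sign, the difference is +4.5 kcal/mol before and +3.8 kcal/mol after the change, 0.7 kcal/mol apart.

For this class the count runs over 570 pairs, which draw on 377 reactions: this change of medium shifts a reaction energy by 3.7 kcal/mol and the difference within a pair by 0.8 kcal/mol, median sizes; in eight pairs out of ten the difference changes by at most 1.7 kcal/mol; of 447 pairs with a lower member in the gas phase, that member is still the lower in the conductor-like model of toluene in 423, the other one in none, and the call is too close in 24; that count includes this pair.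

Given a further pair from this class, the difference in the gas phase serves as the estimate in the conductor-like model of toluene, to within 1.7 kcal/mol eight times out of ten; in 423 of the 447 ranked pairs the lower member stays the same; the 0.8 kcal/mol of a difference compares with 3.7 kcal/mol for a reaction energy on its own: at least double; what is measured is the change of medium, not the error of the continuum model.

The rule, applied to this pair, misses by 0.7 kcal/mol, within the 1.7 kcal/mol allowed; the ranking is the same both times: the oxazol-2-yl member lies lower in the gas phase and in the conductor-like model of toluene.

How often such an estimate holds was counted on some computed cases of the class; for further cases it may hold less often.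

B3LYP-D3(BJ)/def2-SVP puts the gas-phase reaction energies too low: on the same geometries ωB97M-V/def2-TZVP gives -66.2 kcal/mol for the oxazol-2-yl member and -61.8 kcal/mol for the isopropyl member.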